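In `c1c(ccc(/C=C(/C(c2ccc(cc2)Cl)=O)C[C:8](=[CH2:7])C(=O)c2ccc(Cl)cc2)c1)Cl.C1CCC[CH:6]C1>>c1(ccc(cc1)Cl)C(=O)[C:8](C/C(=C\c1ccc(cc1)Cl)C(=O)c1ccc(Cl)cc1)[CH2:7][CH:6]1CCCCC1`, the alkene carbon C8 carries a carbonyl group bearing a chlorophenyl ring. It also carries a methylene link to a second alkene unit, whose inner carbon bears another such carbonyl group. C7, the other alkene carbon, bears two hydrogens. C6 is the ring carbon of the cyclohexyl radical, with one hydrogen and two ring methylene groups as neighbours. The step is an addition of a carbon radical to the methylene end of an alkene that bears a carbonyl group. One bond forms, C7-C6, and none breaks, while C7-C8 falls to a single bond. As drawn, the product has its unpaired electron on C8, next to the carbonyl group. Two questions about the geometry are open. How long is the forming bond C7-C6 in the transition structure, and how does C7-C8 there compare with the same bond in the substrate? The double bond of the substrate appears with a C7-C8 separation of 1.33 Å at the start of the path. Next comes C7-C6 measuring 2.42 Å at the transition state, alongside C7-C8 measuring 1.35 Å at the saddle. Beside these stand C7-C6 measuring 1.55 Å at the product end and C7-C8 measuring 1.49 Å in the path's last minimum. That leaves the energy: how high is the barrier, and where does the step finish? For the energies, numbers mean gas-phase free energy (298 K and 1 atm, Grimme's treatment of low modes), measured from the complex of both partners. The origin of energies and coordinates is a neural network potential named OrbMol v2. The calculation gives the step a 6.0 kcal/mol barrier. The balance of the step is a -26.9 kcal/mol reaction energy, from start to end of the path. A single conformer and arrangement of the partners was followed, and a lower one is not ruled out. The potential stands in for ωB97M-V with def2-TZVPD.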